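We start at the board, with the reaction as drawn: `Cl[C:7]([CH:1]=[CH2:3])=[CH2:4].C1CC[C:9](=[S:2])CC1>>Cl[C:7]1=[CH:1][CH2:3][S:2][C:9]2(CCCCC2)[CH2:4]1`. On the four-carbon chain of `[CH2:3]=[CH:1][C:7](=[CH2:4])Cl`, the chlorine sits on C7, and C7 is bonded to C4, a methylene end. C7 is also bonded to C1, which carries one hydrogen and is bonded to C3, the other methylene end. In `[S:2]=[C:9]1CCCCC1`, C9 is double-bonded to S2, and its two other bonds go to methylene groups of the ring. The ring of `S=C1CCCCC1` has six members.

As drawn, from left to right, this step is a hetero-Diels-Alder reaction of a diene with a thiocarbonyl compound. The drawing pairs C4 with C9 and C3 with S2: C4-C9 forms and C3-S2 forms. C7-C1 rises to a double bond, and C4-C7, C1-C3 and C9-S2 each drop to a single bond. The product `ClC1=CCSC2(CCCCC2)C1` has two six-membered rings that share one carbon.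

What we want to pin down is the barrier of this step. How high is it? From where do we count it? How far does the number move when the geometries stay and the level changes, and how far when the medium changes?

The level is ωB97M-V/def2-TZVP//B3LYP-D3(BJ)/def2-SVP in the gas phase, the energies are given in electronic energy and a barrier is counted from the separated molecules, unless something else is named. In the calculation, the step faces a 13.0 kcal/mol barrier above the separated molecules, in electronic energy at ωB97M-V/def2-TZVP//B3LYP-D3(BJ)/def2-SVP in the gas phase.

Two partners give us two places to start. We have just used the separated molecules. The partners also form a complex at the reactant end of the path, and that minimum is the other zero. The calculation assigns this saddle point a 14.7 kcal/mol barrier above the complex of the two partners, in electronic energy at ωB97M-V/def2-TZVP//B3LYP-D3(BJ)/def2-SVP in the gas phase. How far apart do the two zeros lie at the level on which the geometries were optimised? Counted from the complex of the two partners the barrier in electronic energy at B3LYP-D3(BJ)/def2-SVP in the gas phase is 3.2 kcal/mol higher than counted from the separated molecules. One caution: in a basis of this size each partner borrows the other's basis functions once the two are close, which lowers the complex and the transition state by a few kcal/mol against the separated molecules (basis-set superposition).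

Now we hold the structures fixed and let only the method of the energy change. With the saddle point and the minima on both sides kept as optimised at B3LYP-D3(BJ)/def2-SVP, the barrier in electronic energy above the separated molecules in the gas phase comes to 6.3 kcal/mol at B3LYP-D3(BJ)/def2-SVP, 17.8 kcal/mol at B3LYP/6-31G(d), 6.6 kcal/mol at B3LYP-D3(BJ)/6-31G(d), 9.7 kcal/mol at M06-2X/6-31G(d) and 13.0 kcal/mol at ωB97M-V/def2-TZVP. Each of these entries can be set against the geometry's own level, and we go through them in turn. To begin, going from B3LYP-D3(BJ)/def2-SVP to B3LYP/6-31G(d)//B3LYP-D3(BJ)/def2-SVP, in electronic energy in the gas phase, raises the barrier, counted from the separated molecules, by 11.5 kcal/mol. Next, going from B3LYP-D3(BJ)/def2-SVP to B3LYP-D3(BJ)/6-31G(d)//B3LYP-D3(BJ)/def2-SVP, in electronic energy in the gas phase, moves the barrier, counted from the separated molecules, by 0.3 kcal/mol: the two values count as about the same. Then, going from B3LYP-D3(BJ)/def2-SVP to M06-2X/6-31G(d)//B3LYP-D3(BJ)/def2-SVP, in electronic energy in the gas phase, raises the barrier, counted from the separated molecules, by 3.4 kcal/mol.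

We add the surrounding medium at the end, with two media and two continuum models for each. For the polar one of the pair, going from the gas phase to a conductor-like polarizable continuum model of acetonitrile at B3LYP-D3(BJ)/def2-SVP, in electronic energy, moves the barrier, counted from the separated molecules, by 0.8 kcal/mol: the two values count as about the same. Beside that stands its second model: going from the gas phase to the SMD (solvation model based on density) continuum model of acetonitrile at B3LYP-D3(BJ)/def2-SVP, in electronic energy, raises the barrier, counted from the separated molecules, by 1.2 kcal/mol. For the other medium, going from the gas phase to a conductor-like polarizable continuum model of toluene at B3LYP-D3(BJ)/def2-SVP, in electronic energy, moves the barrier, counted from the separated molecules, by 0.4 kcal/mol: the two values count as about the same. Its second model completes the set: going from the gas phase to the SMD (solvation model based on density) continuum model of toluene at B3LYP-D3(BJ)/def2-SVP, in electronic energy, raises the barrier, counted from the separated molecules, by 1.2 kcal/mol.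

Where does the step lead? The computed step brings a -33.6 kcal/mol reaction energy between the minima at the two ends of the path, in electronic energy at B3LYP-D3(BJ)/def2-SVP in the gas phase. The path shows a -36.9 kcal/mol reaction energy between the minima at the two ends of the path, in electronic energy at ωB97M-V/def2-TZVP//B3LYP-D3(BJ)/def2-SVP in the gas phase.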